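Two bonds have to be made in `[CH:2]#[N+:3][CH2-:7].C[C:4](C)=[N:8]CC#N>>C[C:4]1(C)[CH:2]=[N:3][CH2:7][N:8]1CC#N`: C2-C4 and C7-N8. What, if anything, has to give way? Nothing is drawn as broken outright, but C4-N8 drops to a single bond and C2-N3 drops from a triple to a double bond. The left-hand partner carries a formal plus charge on N3 and a formal minus charge on C7, and C2 is its other end. C4 bears two methyl groups, and N8 bears a methylene group with its cyano group, which appears unchanged on both sides. The product holds a five-membered ring of C4, C2, N3, C7 and N8. The step drawn here, read from left to right, is a 1,3-dipolar cycloaddition of a nitrile ylide to an imine.

The drawing ends there and says nothing of energy. What has to be known is where the saddle point lies. It and the minima on both sides were optimised at B3LYP-D3(BJ)/def2-SVP, and every other level here is a single point on those structures. How high is the barrier at the level that found them? What does each other level give, and how far does each number stand from that one? Barriers are counted from the separated molecules; unless something else is named they are given in electronic energy, in the gas phase, at B3LYP-D3(BJ)/def2-SVP.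

The level that produced the structures gives a barrier in electronic energy above the separated molecules at B3LYP-D3(BJ)/def2-SVP in the gas phase that comes to 3.2 kcal/mol. One number from one level invites a second reading, and the next single point yields a barrier in electronic energy above the separated molecules at M06-2X/6-311+G(d,p)//B3LYP-D3(BJ)/def2-SVP in the gas phase that comes to 4.7 kcal/mol. A sceptic asks for another, which brings a barrier in electronic energy above the separated molecules at ωB97M-V/def2-TZVP//B3LYP-D3(BJ)/def2-SVP in the gas phase that comes to 6.3 kcal/mol. The remaining single point comes out with a barrier in electronic energy above the separated molecules at ωB97X-D/def2-TZVP//B3LYP-D3(BJ)/def2-SVP in the gas phase that comes to 8.3 kcal/mol.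

The same question goes to the two ends of the step: what separates the relaxed molecules of each side? The calculation at the geometry's own level has a reaction energy in electronic energy between the separate, relaxed molecules of the two sides at B3LYP-D3(BJ)/def2-SVP in the gas phase that comes to -60.6 kcal/mol. The next single point has a reaction energy in electronic energy between the separate, relaxed molecules of the two sides at M06-2X/6-311+G(d,p)//B3LYP-D3(BJ)/def2-SVP in the gas phase that comes to -64.7 kcal/mol. Then comes a reaction energy in electronic energy between the separate, relaxed molecules of the two sides at ωB97M-V/def2-TZVP//B3LYP-D3(BJ)/def2-SVP in the gas phase that comes to -64.6 kcal/mol, and the remaining level gives a reaction energy in electronic energy between the separate, relaxed molecules of the two sides at ωB97X-D/def2-TZVP//B3LYP-D3(BJ)/def2-SVP in the gas phase that comes to -63.1 kcal/mol.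

How large, then, is each shift of the barrier, level by level, in the same order? Set against B3LYP-D3(BJ)/def2-SVP, M06-2X/6-311+G(d,p)//B3LYP-D3(BJ)/def2-SVP raises the barrier, counted from the separated molecules, by 1.5 kcal/mol, both in electronic energy in the gas phase. The second single point needs the same reckoning: set against B3LYP-D3(BJ)/def2-SVP, ωB97M-V/def2-TZVP//B3LYP-D3(BJ)/def2-SVP raises the barrier, counted from the separated molecules, by 3.1 kcal/mol, both in electronic energy in the gas phase. For the third, set against B3LYP-D3(BJ)/def2-SVP, ωB97X-D/def2-TZVP//B3LYP-D3(BJ)/def2-SVP raises the barrier, counted from the separated molecules, by 5.1 kcal/mol, both in electronic energy in the gas phase.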